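`N#Cc1ccc([C@@H:7]2[CH:6]=[CH:9][CH2:1][C:3](=O)[O:2]2)cc1>>N#Cc1ccc(/[CH:7]=[CH:6]/[CH:9]=[CH2:1])cc1.O=[C:3]=[O:2]`

`O=[C:3]1[CH2:1][CH:9]=[CH:6][C@@H:7](c2c(F)c(F)c(F)c(F)c2F)[O:2]1>>O=[C:3]=[O:2].Fc1c(F)c(F)c(/[CH:7]=[CH:6]/[CH:9]=[CH2:1])c(F)c1F`

One class holds both reactions shown: taken from left to right as drawn, either one is a retro-hetero-Diels-Alder loss of carbon dioxide from a 3,6-dihydro-2-pyranone to a diene.

The single change between the two structures is one group: a 4-cyanophenyl group in the 4-cyanophenyl member, a pentafluorophenyl group in the pentafluorophenyl member. The left-hand side of each reaction holds one molecule, with a six-membered ring of five carbon atoms and one oxygen atom. Labelled, this ring runs C7, C6, C9, C1, C3, O2 and back to C7; C6 and C9 share the double bond, C1 is a methylene carbon, and C3 carries a carbonyl oxygen. The right-hand side holds two molecules: carbon dioxide, which contains C3 and O2, and an open-chain diene with the carbon chain C7, C6, C9, C1, ending in a methylene group at C1. The changes are the same in both members. C1-C3 breaks and C7-O2 breaks. C1-C9 rises to a double bond, C6-C7 rises to a double bond, and O2-C3 rises to a double bond, while C9-C6 drops to a single bond. The changed group sits directly on C7, an atom whose bonds change, on each side of the reaction. On the left-hand side, C7 joins it to the ring, between O2 and C6. On the right-hand side, C7 joins it to the diene, as the chain end opposite C1.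

The structures of reactants and products were optimised once, at B3LYP-D3(BJ)/def2-SVP, and both levels use them; either member's reaction energy is a difference between the separate, relaxed molecules of the two sides: right-hand side less left-hand side; neither the kind of energy nor the medium changes: each number is an electronic reaction energy in the gas phase; lower means further towards the negative; at 1.0 kcal/mol or less apart, two reaction energies are too close to call. Taken at B3LYP-D3(BJ)/def2-SVP, the reaction energy is -4.7 kcal/mol in the 4-cyanophenyl member's case and -3.5 kcal/mol in the pentafluorophenyl member's: a difference of 1.2 kcal/mol, and the 4-cyanophenyl member lies lower. The reaction energies at ωB97M-V/def2-TZVP are -2.3 kcal/mol (the 4-cyanophenyl member) and -1.8 kcal/mol (the pentafluorophenyl member): too close to call, the difference being 0.5 kcal/mol. The pentafluorophenyl member's reaction energy less the 4-cyanophenyl member's equals the energy of an exchange on paper, in which the pentafluorophenyl member's reaction runs forwards and the 4-cyanophenyl member's backwards. The 4-cyanophenyl member's reaction energy shifts by +2.4 kcal/mol between B3LYP-D3(BJ)/def2-SVP and ωB97M-V/def2-TZVP; the pentafluorophenyl member's shifts by +1.7 kcal/mol; that takes the difference from +1.2 kcal/mol to +0.5 kcal/mol: a change of 0.7 kcal/mol. The count for this class covers 387 pairs built from 306 reactions: signs aside, the median is 1.3 kcal/mol for a reaction energy's shift and 0.4 kcal/mol for a difference's change, and 1.2 kcal/mol bounds the change in eight pairs out of ten; a lower member can be named at B3LYP-D3(BJ)/def2-SVP in 285 pairs: at ωB97M-V/def2-TZVP the same member is lower in 254, the other in none, and the call is too close in 31; that count includes this pair. If a further pair from the class is to be judged, the difference at B3LYP-D3(BJ)/def2-SVP serves as the estimate at ωB97M-V/def2-TZVP, to within 1.2 kcal/mol eight times out of ten; the lower member stays the lower in 254 of 285 pairs that can be ranked; for a single reaction energy the median shift is 1.3 kcal/mol, two times the difference's 0.4 kcal/mol or more; agreement between the two settings is counted; the accuracy of either level is a separate matter. For this pair the rule is off by 0.7 kcal/mol, a miss within the 1.2 kcal/mol that covers eight pairs in ten; the ranking that can be given at B3LYP-D3(BJ)/def2-SVP, with the 4-cyanophenyl member lower, is too close to call at ωB97M-V/def2-TZVP.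

How often such an estimate holds was counted on some computed cases of the class; for further cases it may hold less often.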